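Look at the bonds you have to make and break in `CN(C)C(=O)[CH2:3][C:8](C)(C)[Se@:5](C)=[O:9]>>CN(C)C(=O)[CH:3]=[C:8](C)C.C[Se:5][OH:9]`. The step drawn here, read from left to right, is a selenoxide syn elimination. What do you have on the left? One molecule, an amide with two methyl groups on its nitrogen. The carbonyl carbon of that amide carries C3, a methylene carbon, and H3 is one of the two hydrogens on C3. C3 is bonded to C8, which bears two methyl groups and Se5. What does Se5 carry? A methyl group and O9, drawn with a double bond, and the drawing gives Se5 a defined configuration. Which bonds change? You break H3-C3 and C8-Se5, and you form H3-O9: H3 passes from C3 to O9. C3-C8 rises to a double bond, and Se5-O9 drops to a single bond. What do you get on the right? Two molecules. One is an unsaturated amide, with one hydrogen left on C3. The other is small: Se5 bonded to a methyl group and to O9, with the former H3 on O9. Each barrier stands above the reactant at its lowest located minimum; nothing was optimised in a solvent model: the gas-phase geometries are kept, and the energy in such a model is computed on them as they are; barriers are told in electronic energy, at B3LYP-D3(BJ)/def2-SVP. This step's barrier is 11.2 kcal/mol in the gas phase and 14.7 kcal/mol in a conductor-like polarizable continuum model of acetonitrile: the change of medium shifts the barrier by +3.5 kcal/mol. Among the steps counted for the class, 134 in all, a median shift of +2.1 kcal/mol is found, and a span of +0.8 kcal/mol to +3.0 kcal/mol for eight of ten; this step belongs to those counted and lies above that span. When a further step of the class is taken up, the class's rule gives that step's barrier in the conductor-like model of acetonitrile as the one in the gas phase plus 2.1 kcal/mol, the margin being 1.3 kcal/mol, the span's greatest distance from the median; the margin tells how well the one medium's barrier can stand in for the other's, nothing on the continuum model's accuracy; the margin of this class is larger than half of its median shift (1.3 kcal/mol against 2.1 kcal/mol): in eight of ten counted steps the barrier shifts the same way, by +0.8 kcal/mol at one end and +3.0 kcal/mol at the other. On the present step 11.2 kcal/mol plus 2.1 kcal/mol comes out at 13.3 kcal/mol, beside 14.7 kcal/mol computed in the conductor-like model of acetonitrile; the two lie 1.4 kcal/mol apart, outside the margin; the barrier in the gas phase, left as it is, lies 3.5 kcal/mol from the value computed in the conductor-like model of acetonitrile. With the geometries unchanged, a better level, ωB97M-V/def2-TZVP, gives this step a gas-phase barrier of 18.9 kcal/mol.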